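The bonds to be broken in `COC(=O)C[C:6]1=[C:3](Cl)[CH2:4][S:1](=O)(=O)[CH2:7]1>>COC(=O)C[C:6]([C:3](Cl)=[CH2:4])=[CH2:7].O=[S:1]=O` are C4-S1 and C7-S1, and no atom gains a new neighbour. The reactant is a five-membered ring of four carbons and one sulfur. S1 carries two oxygens and is bonded to the methylene carbons C4 and C7. C4 is attached to C3 and C7 to C6, and C3-C6 is the one double bond of the ring as drawn. C3 bears a chlorine atom; C6 bears a side chain, a methylene group joined to a methyl ester. Both substituents are carried through unaltered: the carbon-chlorine bond and the ester arm are drawn alike on both sides of the arrow. Now follow the sulfur. With C4-S1 and C7-S1 broken, S1 departs with its two oxygens as sulfur dioxide, `O=S=O`, and the ring is open. What stays behind is a chain of four carbons in the sequence C4, C3, C6, C7. C4 and C7 are now its two ends, each a methylene group with a bond to sulfur gone. Each end takes a double bond to its carbon neighbour. C4-C3 rises to a double bond, and C6-C7 rises to a double bond. C3-C6, the double bond of the ring, drops to a single bond. The product is the diene `[CH2:4]=[C:3](Cl)[C:6](=[CH2:7])CC(=O)OC`, with the chlorine on C3 and the ester arm on C6, its two inner carbons. Two carbon-carbon double bonds now stand where the ring had one, and the sulfur has gone off as a separate molecule. How high is the saddle point between the ring and these two products?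

No structure was relaxed in a solvent: each number there rests on single points at the gas-phase geometries and is set against the gas phase; energies are electronic, at B3LYP-D3(BJ)/def2-SVP, the barrier counted from the minimum at the reactant end of the path; 0.5 kcal/mol or less counts as about the same. The calculation gives a barrier of 18.9 kcal/mol in the gas phase for the step. The conductor-like model raises the barrier by 1.4 kcal/mol in acetonitrile and raises it by 0.9 kcal/mol in toluene. SMD raises the barrier by 1.5 kcal/mol in acetonitrile and raises it by 1.0 kcal/mol in toluene. For each solvent the two continuum models, the conductor-like one and SMD, give barriers within 0.5 kcal/mol of each other. Charges are IAO charges. The labelled atoms are the sulfur S1, the methylene carbons C4 and C7, the chlorine-bearing C3 and the side-chain-bearing C6: C4-S1 and C7-S1 break, C4-C3 and C6-C7 rise to double bonds, and C3-C6 drops to a single bond. Signs aside, the labelled atoms bear 0.66 e less charge at the transition state than at the reactant end of the path. Of every 100 steps computed alike whose labelled atoms bear over 0.10 e less charge, signs aside, at the transition state, acetonitrile in the conductor-like model lowers the barrier in 31, leaves it about the same in 36 and raises it in 33: this step is one of the 33 with the higher barrier; in SMD acetonitrile raises this step's barrier. This step's gas-phase barrier is better taken from ωB97M-V/def2-TZVP, which on the same geometries gives 33.5 kcal/mol.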